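Student: When this cyclic sulfone gives up its sulfur dioxide, where along the path do the bonds to sulfur let go, and how high is the climb?

Let us start with what the drawing shows. The reactant is `C[C:4]1=[C:8](C2OCCO2)[CH2:1][S:2](=O)(=O)[CH2:3]1`, a five-membered ring that holds the sulfone sulfur S2, the two methylene carbons C1 and C3 on either side of it, and the ring double bond between C4 and C8. C4 carries a methyl group. C8 carries a cyclic acetal, itself a five-membered ring with two oxygen atoms. C1 is the methylene next to C8, and C3 is the methylene next to C4. The products are the diene `[CH2:3]=[C:4](C)[C:8](=[CH2:1])C1OCCO1` and the small molecule `O=[S:2]=O`. To get there, C1-S2 breaks and C3-S2 breaks. C1-C8 rises to a double bond, C4-C3 rises to a double bond, and C8-C4 drops to a single bond. Nothing new forms between the two fragments.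

What would one expect from the structures alone? The forecaster reasoned that the electrons of the two breaking bonds would simply pass into the pi system (a mistake, since one pair leaves with sulfur as its lone pair), so that the path should run through a single saddle without any intermediate. The forecaster judged the carbon-sulfur bonds to be fairly strong and the reaction to be close to thermoneutral in electronic energy, so it expected a demanding climb with a transition state about midway. The forecaster thought that methyl and acetal, placed on the inner carbons of the diene, should do little to the barrier. It reasoned that they would still break the symmetry, and that the acetal next to C1 should let C1-S2 lengthen slightly ahead of C3-S2.

Now we walk the path. Two conventions come beforehand. On the energies: unless something else is named, an energy here is an electronic energy at B3LYP-D3(BJ)/def2-SVP in the gas phase, and a barrier is counted from the minimum at the reactant end of the path. On the bonds: by bond order is meant the Wiberg bond order in the IAO basis.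

Look at the carbon-sulfur distances at a point by the reactant end. There, 3% into the stretch of the path in which the bonds change, the electronic energy at B3LYP-D3(BJ)/def2-SVP in the gas phase stands at 5.1 kcal/mol above the minimum at the reactant end of the path; C1-S2 is 1.91 Å long (bond order 0.69), C3-S2 is 1.86 Å long (0.72).

Next, look at the same distances at the top of the profile, where 50% into that stretch the energy stands at 19.0 kcal/mol; C1-S2 is 2.45 Å long (bond order 0.28), C3-S2 is 2.17 Å long (0.43).

Where does the saddle point itself lie? In the calculation, the transition state comes at 49% of the stretch of the path in which the bonds change. Concerning its position, the blind forecast that the transition state would be central holds: judged by how far the bond changes have come, the transition state is central.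

Do the carbon-sulfur bonds let go one by one? For each bond there is a midpoint to read: C1-S2 reaches half of its change at 40% of the stretch of the path in which the bonds change, and C3-S2 reaches half of its change at 53% of that stretch. As to the sequence, the blind forecast that C1-S2 would change before C3-S2 along the path has the numbers leaning its way: they put C1-S2 ahead, though not by enough on every measure for a firm call.

What about the shape of the profile? The forecast that the path would run in one stage holds: the path runs in one stage.

That leaves the height. The path's own level yields a barrier in electronic energy above the minimum at the reactant end of the path at B3LYP-D3(BJ)/def2-SVP in the gas phase that comes to 18.9 kcal/mol. On the same geometries, the second method arrives at a barrier in electronic energy above the minimum at the reactant end of the path at ωB97M-V/def2-TZVP//B3LYP-D3(BJ)/def2-SVP in the gas phase that comes to 33.8 kcal/mol. For the path's own level, the blind forecast of 35.0 kcal/mol for the barrier in electronic energy above the minimum at the reactant end of the path at B3LYP-D3(BJ)/def2-SVP in the gas phase lies 16.1 kcal/mol over the calculated value.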